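`N#CC[N:4]=[N+:6]=[N-:9].O=[N+]([O-])[CH:2]=[CH2:7]`

On seeing the two structures, the forecaster thought of a dipolar cycloaddition in which both new bonds would close in a single transition state. The forecaster reasoned that the nitro group should leave the alkene poor in electrons. The controlling interaction was therefore expected to run from the filled pi system of the azide into the empty pi system of the alkene. The forecaster mistakenly pictured the donating orbital, which in an azide is largest on the substituted nitrogen, as concentrated on the terminal nitrogen N9. The accepting orbital was expected to be concentrated on the unsubstituted methylene carbon C7. These two centres should then engage strongly, and the N9-C7 contact was expected to be clearly the shorter of the two at the saddle point. The forecaster argued that the substituted nitrogen N4 would be a weaker donor (the same mistake, as it is the more nucleophilic end), and that the nitro group on C2 could take up developing negative character. The N4-C2 contact was accordingly expected to remain long. The forecaster assumed that the remote cyano group would weaken the donor ability of the azide slightly. As to the height of the climb, the forecaster reasoned that the azide would have to bend and give up part of its linear stabilisation while two bonds form. The forecaster judged that part of the entropy cost would already be paid in the complex. The reaction was expected to be moderately slow. With one bond partly made and the other still long, the saddle point should sit in the middle of the path.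

The drawn structures fix the frame of the question. To name the molecules, partner A is `N#CC[N:4]=[N+:6]=[N-:9]`, which bears N4, N6 and N9, and partner B is `[CH2:7]=[CH:2][N+](=O)[O-]`, which bears C2 and C7. The labelled reaction is `N#CC[N:4]=[N+:6]=[N-:9].O=[N+]([O-])[CH:2]=[CH2:7]>>N#CC[N:4]1[N:6]=[N:9][CH2:7][C@H:2]1[N+](=O)[O-]`. Two bonds form, N4-C2 and N9-C7, and the product `N#CC[N:4]1[N:6]=[N:9][CH2:7][C@H:2]1[N+](=O)[O-]` holds a ring of five atoms made of three nitrogens and two carbons. The nitro group stands on C2, next to N4, which bears the cyanomethyl group. The methylene carbon C7 is joined to N9.

Geometry comes next. In the optimised saddle-point structure the contact at the substituted nitrogen appears as N4-C2 at 2.13 Å at the transition state. On this distance, the forecast of 2.35 Å for N4-C2 is 0.22 Å longer than the calculated value. The contact at the terminal nitrogen is found as N9-C7 at 2.03 Å. The forecast of 2.05 Å for N9-C7 is 0.02 Å longer than the calculated value and counts as a hit.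

How far have the two bonds come at this point? For what follows, by bond order is meant the Wiberg bond order in the IAO basis, by charge the IAO charge, at B3LYP-D3(BJ)/def2-SVP. In the calculation N4-C2 stands at 32% of its change in bond order at the transition state, and N9-C7 stands at 43% of its change in bond order. For the pair as a whole, on average the two forming bonds stand at 37% of their change in bond order. Regarding the place of the saddle point on the path, the blind forecast that the transition state would be central does not hold: the saddle point is early.

The remaining question is how high the saddle point lies. For the energies, the level is M06-2X/def2-TZVP//B3LYP-D3(BJ)/def2-SVP in the gas phase and the energies are given in free energy (harmonic, 1 atm), unless something else is named; a barrier is counted from the complex of the two partners. The computed climb from the two associated molecules to the five-membered ring of reacting atoms is a 27.8 kcal/mol barrier in free energy (harmonic, 1 atm) above the complex of the two partners at M06-2X/def2-TZVP//B3LYP-D3(BJ)/def2-SVP in the gas phase. Set against this value, the blind forecast of 21.0 kcal/mol for the barrier in free energy (harmonic, 1 atm) above the complex of the two partners at M06-2X/def2-TZVP//B3LYP-D3(BJ)/def2-SVP in the gas phase lies 6.8 kcal/mol under the calculated value.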